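`CCC[C:7]#[N+:8][S-:9].c1cc([C:3]#[CH:2])co1>>CCC[c:7]1[n:8][s:9][cH:2][c:3]1-c1ccoc1`

`COC(=O)C[C:7]#[N+:8][S-:9].c1cc([C:3]#[CH:2])co1>>COC(=O)C[c:7]1[n:8][s:9][cH:2][c:3]1-c1ccoc1`

Taken from left to right as drawn, the one reaction is a 1,3-dipolar cycloaddition of a nitrile sulfide to an alkyne and so is the other.

One change between the two structures: the group on C7 is propyl in the propyl member and (methoxycarbonyl)methyl in the (methoxycarbonyl)methyl member. The left-hand side of each reaction holds two molecules. One is the nitrile sulfide, an open chain with C7 triple-bonded to N8 and N8 bonded to S9, a formal plus on N8 and a formal minus on S9. The other, the same in both members, is a furan ring carrying an alkyne: C3 is the alkyne carbon attached to the furan ring, C2 the terminal one with its hydrogen. The right-hand side of each holds one molecule, with a new five-membered ring of one sulfur, one nitrogen and three carbons. Its atoms in ring order: C7, N8, S9, C2, C3, back to C7. For both members alike, C7-C3 forms and S9-C2 forms. C7-N8 and C3-C2 are gone as triple bonds; each atom pair is still linked, now by a ring bond. The formal charges on N8 and S9 are gone too. The changed group sits directly on C7, an atom whose bonds change: on the left-hand side on the triple-bonded carbon, on the right-hand side on the ring carbon between N8 and C3. In the propyl member a three-carbon chain is attached there. In the (methoxycarbonyl)methyl member a methylene carbon is attached there, and the ester group sits on that methylene, one atom off C7.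

A difference of 1.0 kcal/mol or less is too close to call; above that, the lower reaction energy is the more negative or less positive one; one definition serves both members: right-hand side less left-hand side, taken between the separate, relaxed molecules of the two sides; what is compared throughout is the reaction energy at B3LYP-D3(BJ)/def2-SVP in the gas phase; the structures of reactants and products were optimised once, at B3LYP-D3(BJ)/def2-SVP, and their harmonic frequencies come from that level too; the zero-point-corrected energy of a molecule is its electronic energy together with what its harmonic vibrations hold at absolute zero.

In electronic energy the propyl member shows a reaction energy of -78.9 kcal/mol, the (methoxycarbonyl)methyl member one of -84.0 kcal/mol; the (methoxycarbonyl)methyl member's reaction energy is the lower of the two, by 5.1 kcal/mol.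

In the zero-point-corrected energy the reaction energy of the propyl member is -74.6 kcal/mol and that of the (methoxycarbonyl)methyl member -79.4 kcal/mol; the difference comes to 4.8 kcal/mol, and the lower value belongs to the (methoxycarbonyl)methyl member.

The difference, the (methoxycarbonyl)methyl member's reaction energy less the propyl member's, is itself a reaction energy: that of a formal exchange, the (methoxycarbonyl)methyl member's reaction run forwards and the propyl member's run backwards.

The step from electronic energy to the zero-point-corrected energy changes the reaction energy of the propyl member by +4.3 kcal/mol and that of the (methoxycarbonyl)methyl member by +4.6 kcal/mol; the difference between the two changes by 0.3 kcal/mol, from -5.1 kcal/mol to -4.8 kcal/mol.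

For 363 pairs from 281 reactions of the class, signs aside, the median is 4.0 kcal/mol for a reaction energy's shift and 0.1 kcal/mol for a difference's change, and 0.3 kcal/mol bounds the change in eight pairs out of ten; ranking is possible in electronic energy for 186 pairs: in the zero-point-corrected energy the ranking comes out the same in 178, opposite in none, too close to call in 8; this pair was itself counted.

On a further pair from this class, carry the difference in electronic energy over unchanged; eight times out of ten the difference in the zero-point-corrected energy lies within 0.3 kcal/mol of that; of the 186 ranked pairs the ranking survives in 178; for a single reaction energy the median shift is 4.0 kcal/mol, two times the difference's 0.1 kcal/mol or more; agreement between the two settings is counted; the accuracy of the harmonic treatment is a separate matter.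

For this pair the rule is off by 0.3 kcal/mol, a miss within the 0.3 kcal/mol that covers eight pairs in ten; in electronic energy as in the zero-point-corrected energy, the lower reaction energy belongs to the (methoxycarbonyl)methyl member.

How often such an estimate holds was counted on some computed cases of the class; for further cases it may hold less often.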